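The question is which bonds have to be made and broken in `C#[C:4][C:6](=C)[N:2]=[CH2:8]>>C=[C:6]=[N+:2]=[CH-:8].C#[CH:4]`, and what each reacting atom bears once they have changed. Its class: steps of two public data sets, computed anew, in which bonds between the same elements form, break and change their order in the same pattern. C4-H8 has to be made; C8-H8 and C6-C4 have to be broken.

The reactant `C#[C:4][C:6](=C)[N:2]=[CH2:8]` is one neutral open chain, with no ring as drawn and no formal charge. Its central carbon, C6, has three neighbours: a methylene end through a double bond, the ethynyl group through C4, and N2 through a single bond. N2 bears no hydrogen; it is joined to C6 on one side and by a double bond to C8 on the other. C8 closes the chain as a second methylene end and bears two hydrogens, H8 and one other. The ethynyl group holds a carbon-carbon triple bond: C4 is its inner carbon, joined to C6, and its outer carbon bears one hydrogen. Two atoms, N2 and C6, stand between C8 and C4 along the chain.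

The hydrogen H8 passes from C8 to C4: C8-H8 breaks and C4-H8 forms. C6-C4 breaks in the same step, and the ethynyl group is lost from C6. C6-N2 rises to a double bond. One molecule thus gives two. The ethynyl fragment, with the former H8 now on C4, is acetylene, `C#C`. The other product, `[CH-:8]=[N+:2]=[C:6]=C`, is an open chain of cumulated double bonds in which C6 has lost its ethynyl group, N2 bears a formal positive charge, and C8 bears a formal negative charge and one hydrogen.

Geometries from B3LYP-D3(BJ)/def2-SVP; on them electronic energies in the gas phase, barriers from the minimum at the reactant end of the path. The barrier of this step: 81.7 kcal/mol at M06-2X/def2-TZVP; 82.9 kcal/mol at ωB97M-V/def2-TZVP; the move, +1.2 kcal/mol. Over 48 steps of the class, computed alike, that change has a median of +0.3 kcal/mol; its middle eight tenths run from -0.4 kcal/mol to +1.1 kcal/mol: this step lies over the upper end of that span. Between M06-2X/def2-TZVP and ωB97M-V/def2-TZVP the class's median move is small, +0.3 kcal/mol: on a next step of this class computed alike it is the allowance that counts: 0.8 kcal/mol around the barrier at M06-2X/def2-TZVP with the median added, as in eight of ten or more of these steps. This step's own sum, 82.0 kcal/mol, misses its barrier at ωB97M-V/def2-TZVP by 0.9 kcal/mol: more than the allowance; taken as it is, the barrier at M06-2X/def2-TZVP misses that at ωB97M-V/def2-TZVP by 1.2 kcal/mol; this step is one of the 48 steps counted.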